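`C[CH2:4][NH:1]N.N/[CH:8]=[CH:3]\N`

Look at the groups around the reacting atoms. C4 is a methylene carbon that carries a methyl group and is bonded to N1, and N1 carries a further nitrogen. In the other molecule, C3 and C8 are joined by a double bond, and each of them carries an amino group. The reaction as drawn is `C[CH2:4][NH:1]N.N/[CH:8]=[CH:3]\N>>C[CH2:4][CH:8](N)[CH:3](N)[NH:1]N`. Read the change off the structures: C4-C8 forms, N1-C3 forms, C4-N1 breaks, and C3-C8 drops to a single bond. The reacting atoms form a ring of four atoms at the transition state.

What would you say from the structures alone? The forecaster reasoned that C4 would undergo something close to substitution at a saturated carbon. It reasoned that the amino groups would make C8 a good nucleophile. C8 should attack C4 from the side opposite N1, and that attack should lengthen C4-N1. The forecaster expected N1 to swing round onto C3 only after that substitution. It concluded that C4-N1 would change before N1-C3. The path should then run in two stages, with N1-C3 forming in the second. The forecaster judged that an electron-rich alkene and what it mistook for a reasonable leaving nitrogen (an unprotonated hydrazine nitrogen is a very poor leaving group) would bring the barrier under that of an unactivated insertion. It expected a central transition state because the breaking bond and the new C4-C8 bond should be developed to a like degree.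

Now walk the path from the reactant end. Unless something else is named, an energy here is an electronic energy at B3LYP-D3(BJ)/def2-SVP in the gas phase, and a barrier is counted from the complex of the two partners. Charges are IAO charges and bond orders are Wiberg bond orders in the IAO basis. Look at N1 and C3: at 26% of the stretch of the path in which the bonds change the electronic energy at B3LYP-D3(BJ)/def2-SVP in the gas phase is 64.8 kcal/mol above the complex of the two partners, with C4-C8 at 2.72 Å (bond order 0.03), N1-C3 at 1.78 Å (0.53), C4-N1 at 1.52 Å (0.94).

Do the bonds change together or one after the other? The blind forecast that the path would run in two stages does not hold: along the path the bonds change in one stage. And what of N1-C3 against C4-C8? Along the path N1-C3 changes before C4-C8. Now the sequence around N1. The blind forecast that C4-N1 would change before N1-C3 along the path does not hold: along the path C4-N1 lags behind N1-C3. N1-C3 reaches half of its change at 24% of the stretch of the path in which the bonds change, and C4-N1 reaches half of its change at 58% of that stretch.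

Where does the transition state lie? The transition state lies at 61% of that stretch. The blind forecast that the transition state would be central does not hold: judged by how far the bond changes have come at the transition state, 62% on average (under 40% early, over 60% late), the transition state is late; the per cent of the stretch says where it lies on the way, which is another measure. Around N1, at the transition state, C4-N1 is less advanced than N1-C3. Around C4, at the transition state, C4-N1 is further along than C4-C8.

How high is that saddle point? The calculation gives a 94.4 kcal/mol barrier in electronic energy above the complex of the two partners at ωB97M-V/def2-TZVP//B3LYP-D3(BJ)/def2-SVP in the gas phase. The path itself has a 92.1 kcal/mol barrier in electronic energy above the complex of the two partners at B3LYP-D3(BJ)/def2-SVP in the gas phase. The blind forecast of 57.0 kcal/mol for the barrier in electronic energy above the complex of the two partners at B3LYP-D3(BJ)/def2-SVP in the gas phase lies 35.1 kcal/mol under the calculated value.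

Turn to C4 and C8: at 99% of the stretch of the path in which the bonds change the electronic energy at B3LYP-D3(BJ)/def2-SVP in the gas phase is 48.8 kcal/mol above the complex of the two partners, with C4-C8 at 2.06 Å (bond order 0.88), N1-C3 at 1.46 Å (0.97), C4-N1 at 2.44 Å (0.03). At 99% of that stretch the path is not yet at its end: the energy there lies 57.6 kcal/mol above the minimum at the product end of the path. The calculation arrives at a reaction energy in electronic energy between the minima at the two ends of the path at B3LYP-D3(BJ)/def2-SVP in the gas phase that comes to -8.8 kcal/mol.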